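Which bonds have to be made and broken in `O=[S:8]1(=O)[CH2:4][C:9](c2cc(F)cc(F)c2)=[C:3](C(F)(F)F)[CH2:6]1>>O=[S:8]=O.Fc1cc(F)cc([C:9](=[CH2:4])[C:3](C(F)(F)F)=[CH2:6])c1`?

As drawn, from left to right, this step is a cheletropic loss of sulfur dioxide from a 3-sulfolene to a diene.

What breaks? C4-S8 breaks and C6-S8 breaks. These are the two bonds that tie the sulfur atom S8 to carbon. Its two oxygen atoms stay on it throughout, and S8 leaves with them as sulfur dioxide, `O=S=O`.

Does anything new get joined? No pair of separate atoms comes into contact here. The carbon chain C4, C9, C3, C6 is already connected in the reactant, and the same four atoms, in the same sequence, make up the backbone of the diene.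

What then happens within that chain? C4-C9 rises to a double bond. C3-C6 rises to a double bond. C9-C3, the one double bond drawn within that chain in the reactant, drops to a single bond.

What does the reactant look like? The reactant `O=[S:8]1(=O)[CH2:4][C:9](c2cc(F)cc(F)c2)=[C:3](C(F)(F)F)[CH2:6]1` is a five-membered ring of S8, C4, C9, C3 and C6. Sulfur is the only atom in that ring that is not carbon, and it stands between the two methylene carbons.

What does the product look like? The diene `C=C(C(=C)C(F)(F)F)c1cc(F)cc(F)c1` is an open chain, and the two methylene carbons are now its two ends.

What sits on the reacting atoms? C4 and C6 each carry two hydrogen atoms and nothing else beyond their ring bonds. C9 carries a phenyl ring with two fluorine atoms, both meta to the carbon that joins it to C9. C3 carries a trifluoromethyl group.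

How do the two methylene ends differ? C4 has the phenyl-bearing C9 as its neighbour, and C6 has C3, which bears the trifluoromethyl group. The two bonds to S8 therefore sit in different surroundings as drawn, and the ring has no symmetry that maps C4 onto C6.

How far have C4-S8 and C6-S8 come at the saddle point of this step, and where does that place it among the steps of its class?

At B3LYP-D3(BJ)/def2-SVP in the gas phase: electronic energies, counted from the minimum at the reactant end of the path; a bond's progress is the share made of its change in Wiberg bond order between the path's two ends. 19.7 kcal/mol is the barrier, +0.2 kcal/mol the reaction energy. The saddle point in numbers: C4-S8 2.19 Å (bond order 0.41) and C6-S8 2.43 Å (bond order 0.29). There the two breaking bonds have come 54% of their way on the mean; in its class, 408 steps computed alike, the median is 54% and eight of ten lie between 50% and 58%: this step lies inside that span. Cut in two at their median reaction energy, +1.1 kcal/mol, these steps stand so: the half with the lower reaction energies has its saddle points at a median of 54%, the other half at 55%: within a point of each other: in this class the two halves do not part; this step is of the half with the lower reaction energies. Three classes, computed alike and ordered by their median reaction energies, each with that median and, behind it, the median of how far the bonds have come at its saddle points: 166 steps of the kind an intramolecular Diels-Alder reaction: -36.3 kcal/mol, 35%; 342 steps of the kind a [2+2] cycloaddition of a ketene with a carbonyl compound to a beta-lactone: -30.7 kcal/mol, 34%; this step's own class, 408 steps: +1.1 kcal/mol, 54%. Eight of ten or more of the steps of this step's class keep within 4 points of its median; allow for as much on a next step of the class. A basis as small as def2-SVP describes oxidised sulfur poorly. On the same geometries the more reliable ωB97M-V/def2-TZVP gives this step a barrier of 34.0 kcal/mol and a reaction energy of +12.0 kcal/mol. At ωB97M-V/def2-TZVP the median reaction energy for this step's class would be about +14 kcal/mol in place of +1.1 kcal/mol.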